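`CO[C@@H]1C[C:4](=[O:1])c2cc(C(N)=O)ncc21.[MnH:6]<-1<-2(<-[NH:5](CC[P:7]2(C(C)C)C(C)C)CC[P]1(C(C)C)C(C)C)(<-[C-]#[O+])<-[C-]#[O+]`

The organic partner is a ketone in which C4 is bonded to O1. Its five-membered ring carries a methoxy group and is fused to a pyridine ring bearing a carboxamide group, and it meets a manganese complex that holds H6 on Mn6 and H5 on N5. The step reads: `CO[C@@H]1C[C:4](=[O:1])c2cc(C(N)=O)ncc21.[MnH:6]<-1<-2(<-[NH:5](CC[P:7]2(C(C)C)C(C)C)CC[P]1(C(C)C)C(C)C)(<-[C-]#[O+])<-[C-]#[O+]>>CO[C@@H]1C[C@H:4]([O-:1])c2cc(C(N)=O)ncc21.[Mn+:6]<-1<-2(<-[C-]#[O+])(<-[C-]#[O+])<-[P](C(C)C)(CC[NH:5]2CC[P:7]1(C(C)C)C(C)C)C(C)C`

The two drawn molecules form one complex at the start. At the start Mn6 bears two carbon monoxide ligands and an amine pincer with two diisopropylphosphino arms. The step is the shift of a hydride from a pincer complex of manganese to a carbonyl group, as far as the ion pair. By the drawing, C4-H6 forms while Mn6-H6 breaks. In the final form of the drawing, O1 is an alkoxide oxygen on C4 and Mn6 is a cation. OrbMol v2 (a neural network potential) yielded the structures and energies. The complex was treated as a singlet at all three points. This is a single step of the cycle, from a complex treated as formed. No bond lengths are given for the start and the end, as too few were checked.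

The forecaster was given the structures, the type of step, the method and a remark on the start, and no number. The forecaster took H6 for a fairly good donor, as the phosphino arms and the amine pushed density onto an electron-rich metal and the carbon monoxide ligands weakened its hold on the hydride. It judged C4 more electrophilic than an ordinary aryl ketone carbon, with the electron-poor pyridine ring and its carboxamide group stabilising the developing alkoxide. It reasoned that H5 on N5 would hydrogen-bond to O1 from the outset and tighten as charge built, which would ease the barrier and hold the ion pair together while the proton stayed on N5. Against this, the forecaster weighed charge separation with nothing around it to offer shelter, and a metal cation left with an open site, and it expected the finish to lie only moderately uphill. It placed the barrier a little above that finish, the ion pair collapsing easily, and it expected a somewhat late top, with the bond between C4 and H6 still well short of finished.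

OrbMol v2 aims to copy ωB97M-V/def2-TZVPD; a small network trained at that level on similar steps corrected the electronic energies. The electronic energies hold no zero-point energy, while a hydrogen moves in this step. Barriers count from the starting minimum, as gas-phase electronic energy. This step has an activation barrier of 11.3 kcal/mol. One arrangement and conformer of the partners was followed, and a lower one may exist. Counted from the start, the final form is 8.1 kcal/mol higher, which leaves a barrier that comes to 3.2 kcal/mol for the way back. For the barrier the guess was 12.0 kcal/mol, 0.7 kcal/mol too high, and the forecast of 6.0 kcal/mol for the end minus the start ended up 2.1 kcal/mol too low.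

The calculated geometry places H6 between Mn6 and C4. C4-H6 measures 1.61 Å at the top, and Mn6-H6 measures 1.71 Å at the top. On C4-H6 at the transition state the forecaster said 1.55 Å, which is 0.06 Å too short, and for Mn6-H6 at the saddle the forecast was 1.74 Å, 0.03 Å too long. O1···H5 is 2.21 Å at the top, and at the top N5-H5 reads 1.02 Å. At the top O1-C4 is 1.24 Å, and the angle Mn6-H6-C4 measures 144° at the top. Mn6-N5 measures 2.15 Å at the top, and Mn6-P7 is 2.35 Å at the top. The step ends at an ion pair, in which O1 is held by H5 on N5. It is not drawn, but at the end H6 is still held by Mn6 as well.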